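How far does a forecast made from the bare structures get on this step?

The forecaster could see the structures, the bonds that change, the level, the medium and what was being asked. It could see no number from the calculation. So let us start where it started, with the drawing: `Cl[c:8]1o[cH:6][cH:9][cH:1]1.c1cc(C[CH:5]=[O:2])co1>>Cl[C@@:8]12O[C@@H:6]([CH:9]=[CH:1]1)[O:2][C@@H:5]2Cc1ccoc1`.

As drawn, from left to right, this step is a hetero-Diels-Alder reaction of a diene with a heterodienophile.

Partner A is `Cl[c:8]1[cH:1][cH:9][cH:6]o1`, which bears C1, C6, C8 and C9, and partner B is `[O:2]=[CH:5]Cc1ccoc1`, which bears O2 and C5. Partner A is a five-membered ring with one oxygen atom. C8 carries the chlorine, and C6 is the other ring carbon next to that oxygen. Partner B has an aldehyde group, with C5 as its carbon and O2 as its oxygen, on a methylene attached to a second five-membered ring. Two bonds form: C8-C5 and C6-O2. Reading the product, the old ring oxygen now bridges C8 and C6, C5-O2 drops to a single bond, and C1-C9 rises to a double bond.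

Now follow the forecaster's thinking. The forecaster reasoned that partner A must give up the stabilization of its ring. It reasoned that a plain aldehyde should be a poor partner for that ring. The forecaster inferred its figure for the barrier from these two costs and from the gas phase. Turning to the geometry, the forecaster reasoned that the polarized carbonyl would pull C8-C5 ahead at the transition state. It expected C6-O2 to stay the longer of the two, because the oxygen should be a weak nucleophile here. The forecaster judged the whole step to be strongly uphill. It concluded that such a step would have a late transition state.

Let us now take the same questions to the calculation, beginning with the shape of the path. The path has a single stage. At the saddle point the reacting atoms form a ring of six atoms, on the exo path.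

The optimised structure has C8-C5 measuring 1.91 Å at the transition state. The forecast of 2.02 Å for C8-C5 was 0.11 Å too long, which counts as a hit.

The second new bond comes next, with C6-O2 measuring 2.00 Å. On this carbon-oxygen bond, the forecast of 2.40 Å for C6-O2 was 0.40 Å too long.

For scale, the path ends with C8-C5 measuring 1.58 Å at the product end of the path and C6-O2 measuring 1.44 Å.

With the geometry in hand, the next question is how high the climb goes. What follows is electronic energy at ωB97X-D/def2-SVP on geometries from B3LYP-D3(BJ)/def2-SVP in the gas phase, with each barrier counted from the separated molecules, wherever nothing else is named. To see what the climb is made of, ask what each partner pays in distortion and what the two get back in interaction. The 30.6 kcal/mol of electronic energy to distort partner A, the 20.1 kcal/mol of electronic energy to distort partner B and the electronic interaction energy of -28.2 kcal/mol between them add up to the barrier of 22.5 kcal/mol in electronic energy above the separated molecules at B3LYP-D3(BJ)/def2-SVP in the gas phase.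

Next comes the comparison of methods. Level after level on the same structures (the saddle point and the minima on both sides, from B3LYP-D3(BJ)/def2-SVP), the barrier in electronic energy above the separated molecules in the gas phase reads 22.5 kcal/mol at B3LYP-D3(BJ)/def2-SVP, 30.8 kcal/mol at B3LYP/6-31G(d), 26.9 kcal/mol at B3LYP-D3(BJ)/def2-TZVP, 26.6 kcal/mol at M06-2X/def2-TZVP and 24.7 kcal/mol at ωB97X-D/def2-SVP. The blind forecast of 30.0 kcal/mol for the barrier in electronic energy above the separated molecules at ωB97X-D/def2-SVP//B3LYP-D3(BJ)/def2-SVP in the gas phase was 5.3 kcal/mol too high.

Between the two ends of the step, the calculation has a reaction energy of -0.5 kcal/mol at ωB97X-D/def2-SVP//B3LYP-D3(BJ)/def2-SVP in the gas phase, in electronic energy, between the separate, relaxed molecules of the two sides.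

That leaves one question: how far have the bonds come at the saddle point? The bond orders are of Wiberg's kind, in the IAO basis and the charges are IAO charges, at B3LYP-D3(BJ)/def2-SVP. The bond order of C8-C5 at the transition state, 0.56, is larger than that of C6-O2, 0.38. Inside partner A, the ring bonds stand at a bond order of 1.63 for C1-C9 at the transition state, a bond order of 1.17 for C8-C1 and a bond order of 1.22 for C9-C6. The carbonyl of partner B shows a bond order of 1.35 for C5-O2. C8-C5 stands at 61% of its change in bond order, and C6-O2 stands at 41% of its change in bond order. On average the two forming bonds stand at 51% of their change in bond order.

As to where the saddle point stands along the path, the blind forecast that the transition state would be late does not hold: the saddle point is central.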